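`CO[C:1](C)=[C:3]=O.COC(=O)[CH:9]=[O:2]`

The job is to make two bonds and take two double bonds down: C1-C9 forms, C3-O2 forms, C1-C3 drops to a single bond and C9-O2 drops to a single bond. All four of those atoms belong to the two functional groups that meet here, and nothing else in either molecule changes its connections.

One partner is the ketene `CO[C:1](C)=[C:3]=O`. Its end carbon, C1, carries a methyl group and a methoxy group, and it has no hydrogen. C3 is the middle carbon of the ketene, double-bonded to C1 on one side and to the ketene oxygen on the other. The second partner is `COC(=O)[CH:9]=[O:2]`, methyl glyoxylate, an aldehyde whose carbonyl carbon is tied straight to a methyl ester. C9 is the aldehyde carbon, and it carries one hydrogen and that ester group; O2 is the aldehyde oxygen. The ester carbonyl and its methoxy group stand next door to the reacting carbon, and their bonds stay as drawn.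

The product is `COC(=O)[C@H:9]1[C@:1](C)(OC)[C:3](=O)[O:2]1`, a beta-lactone. Its ring holds four atoms, three carbons and one oxygen. Walking round it from the ring oxygen, O2 is joined to C9, C9 to C1, C1 to C3, and C3 back to O2. C1 is now a ring carbon with the methyl and methoxy groups still on it. C9 is the ring carbon next to it, still holding its hydrogen and the intact ester group, which stays outside the ring. C3 is the lactone carbonyl carbon and keeps the ketene oxygen as its carbonyl oxygen, and O2, once the aldehyde oxygen, is now the ring oxygen of the lactone. As drawn, C1 and C9 are both stereocentres, each with four different groups on it.

As drawn, this reaction is a [2+2] cycloaddition of a ketene with a carbonyl compound to a beta-lactone; a card of that class is counted over 32 such reactions that we have computed ourselves, each with a path that joins its two ends; all of them pair a disubstituted ketene with an aliphatic aldehyde, and vary in the second group, beside methyl, on the ketene's end carbon and in the group on the aldehyde's carbonyl carbon. At ωB97M-V/def2-TZVP//B3LYP-D3(BJ)/def2-SVP in the gas phase, all energies are electronic; a barrier counts from the separated molecules. The card's barriers have a median of 22.8 kcal/mol; eight of ten lie between 16.3 kcal/mol and 26.7 kcal/mol. With each member left out in turn, the median of the others misses its barrier by 3.5 kcal/mol on the mean and comes within two kcal/mol for 25% of them. For this reaction the estimate, the median of the other members, is 22.9 kcal/mol. The barrier from the calculation itself is 12.9 kcal/mol. Among the card's barriers this one lies under the lower end of the span that holds eight of ten. The estimate is 10.0 kcal/mol too high; this miss is larger than the card's mean error, 3.5 kcal/mol. At the saddle point, C1-C9: between 2.13 Å and 2.56 Å in eight of ten of the card's reactions, 2.35 Å by the card's estimate, 2.34 Å in the calculation; C3-O2: between 1.66 Å and 2.14 Å in eight of ten of the card's reactions, 1.84 Å by the card's estimate, 2.06 Å in the calculation. By how far its bonds have changed, this is an early transition state.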